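`COC(c1[nH]c(C(C)(C)C)[c:4]c1N(C[CH:2]=[CH2:1])C(=O)Nc1ccc(c(c1)Cl)Cl)=O`

Student: My radical sits on the pyrrole ring, close to an allyl group; what happens when it closes onto that group?

Tutor: How far apart do C4 and C1 stand at the transition state, and what does the closure cost? Here is the step as drawn: `COC(c1[nH]c(C(C)(C)C)[c:4]c1N(C[CH:2]=[CH2:1])C(=O)Nc1ccc(c(c1)Cl)Cl)=O>>C(C)(C)(c1[c:4]2[CH2:1][CH:2]CN(c2c([nH]1)C(OC)=O)C(Nc1cc(Cl)c(Cl)cc1)=O)C`.

Read the left side with care. C4 is a pyrrole carbon that carries the unpaired electron and no hydrogen. One neighbour of C4 bears the tert-butyl group. The other neighbour bears a nitrogen, and that nitrogen holds both the allyl group and the dichlorophenyl urea unit. The ester group sits on the pyrrole carbon next to the ring nitrogen.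

The change drawn is an attack of an aryl radical on an allyl group that closes a six-membered ring.

One bond forms, C1-C4, at the methylene end of the allyl group. C1-C2 falls to a single bond, and in the product the radical centre sits on C2. No bond breaks in the drawing.

So two questions open up. How close are C1 and C4 in the transition structure? And how much has the allyl double bond changed there?

The allyl double bond shows a C1-C2 distance of 1.32 Å at the path's reactant end. The saddle point has a C1-C4 distance of 2.35 Å in the transition state, beside C1-C2 at 1.34 Å in the transition state. The closed ring has C1-C4 of length 1.50 Å in the path's last minimum, together with C1-C2 measuring 1.49 Å at the product end.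

Now for the cost, and for where the step finishes. Barriers start from the path's first minimum, as gas-phase electronic energy. Behind both energies and geometries stands OrbMol v2, a neural network potential. The ring closure has a barrier of 3.1 kcal/mol. For the whole step, the computation gives a -43.1 kcal/mol reaction energy between the two end minima. The barrier belongs to one initial conformer. The potential imitates ωB97M-V in def2-TZVPD.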